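The question: how does the step `C[C:3]1=[CH:4][CH:7]=[C:8](c2ncco2)[CH2:9][S:10](=O)(=O)[CH2:5]1>>C[C:3](/[CH:4]=[CH:7]\[C:8](c1ncco1)=[CH2:9])=[CH2:5].O=[S:10]=O` run from its reactant end to its product end, and how high is its barrier?

The reactant is a seven-membered ring. The sulfonyl sulfur S10 sits between the two ring methylene carbons C5 and C9. C9 is bonded to C8, which carries the oxazole ring. C5 is bonded to C3, which carries the methyl group. C3 and C8 are linked through the two ring carbons C4 and C7. Two bonds break, C9-S10 and C5-S10, and sulfur dioxide leaves as a separate molecule. In the drawing, C9-C8 rises to a double bond, C7-C4 rises to a double bond and C3-C5 rises to a double bond; C8-C7 drops to a single bond and C4-C3 drops to a single bond. As drawn, from left to right, this step is a cheletropic loss of sulfur dioxide from a 2,7-dihydrothiepine 1,1-dioxide to a hexa-1,3,5-triene whose middle double bond is cis along the chain.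

From the structures one would expect both bonds to go in a single stage through one transition state, with no intermediate. The forecaster reasoned that the barrier would be eased because the diene unit would already be built into the ring and the triene would gain conjugation. The forecaster reasoned that C9-S10 should stretch ahead of C5-S10 because allylic character growing at C9 would spread into the oxazole ring (a mistaken premise: it spreads to C7, not into a group on C8, the middle carbon of the allyl unit), while C3 would offer only its methyl group. The forecaster judged that the transition state would sit midway between the two ends because the bonds would be stretched while the triene would not yet be planar and conjugated.

Barriers are counted from the minimum at the reactant end of the path; unless something else is named they are given in electronic energy, in the gas phase, at B3LYP-D3(BJ)/def2-SVP. Bond orders are Wiberg bond orders in the IAO basis.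

The bonds to look at on the climb are C9-S10 and C5-S10. At 25% of the stretch of the path in which the bonds change the electronic energy at B3LYP-D3(BJ)/def2-SVP in the gas phase is 15.4 kcal/mol above the minimum at the reactant end of the path, with C9-S10 at 2.23 Å (bond order 0.48), C5-S10 at 1.90 Å (0.67).

Do the two bonds change together or one after the other? The blind forecast that C9-S10 would change before C5-S10 along the path holds: along the path C5-S10 lags behind C9-S10. C9-S10 is half changed at 36% of the stretch of the path in which the bonds change, and C5-S10 is half changed at 53% of that stretch.

Where does the transition state lie? The transition state comes at 53% of that stretch. The blind forecast that the transition state would be central does not hold: the two breaking bonds have made 62% of their change in bond order at the transition state, on average: by that measure (under 40% early, over 60% late) it is late; where it lies on the way, in per cent of the stretch, is another measure.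

How high is the barrier? The calculation gives a barrier in electronic energy above the minimum at the reactant end of the path at ωB97M-V/def2-TZVP//B3LYP-D3(BJ)/def2-SVP in the gas phase that comes to 38.5 kcal/mol. The profile of the path itself carries a barrier in electronic energy above the minimum at the reactant end of the path at B3LYP-D3(BJ)/def2-SVP in the gas phase that comes to 22.3 kcal/mol. The blind forecast of 28.0 kcal/mol for the barrier in electronic energy above the minimum at the reactant end of the path at B3LYP-D3(BJ)/def2-SVP in the gas phase was 5.7 kcal/mol too high.

Now the shape of the path. The blind forecast that the path would run in one stage holds: the path has a single stage.

The same two bonds, C9-S10 and C5-S10, are the ones to look at on the descent. At 74% of the stretch of the path in which the bonds change the electronic energy at B3LYP-D3(BJ)/def2-SVP in the gas phase is 19.6 kcal/mol above the minimum at the reactant end of the path, with C9-S10 at 2.73 Å (bond order 0.07), C5-S10 at 2.47 Å (0.18). At 74% of that stretch the path is not yet at its end: the energy there lies 5.5 kcal/mol above the minimum at the product end of the path. The calculation gives a reaction energy of 14.1 kcal/mol in electronic energy between the minima at the two ends of the path at B3LYP-D3(BJ)/def2-SVP in the gas phase. A basis as small as def2-SVP describes oxidised sulfur poorly. On the same geometries the more reliable ωB97M-V/def2-TZVP gives this step a reaction energy of +23.5 kcal/mol.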